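`[BH3-:3][NH3+:1].COC[C:7](c1ccncc1)=[O:4]`

Two bonds have to form, H1-O4 and H3-C7, and two have to break, H1-N1 and B3-H3, in the reaction `[BH3-:3][NH3+:1].COC[C:7](c1ccncc1)=[O:4]>>[BH2:3][NH2:1].COC[C@@H:7](c1ccncc1)[OH:4]`. As drawn, from left to right, this step is a transfer of two hydrogens from an amine borane to a carbonyl group.

In the amine borane, N1 and B3 are joined, with a formal plus charge on N1 and a formal minus charge on B3. H1 stands on N1 and H3 stands on B3, and each of these two atoms carries two other hydrogens as drawn. In the ketone, C7 holds O4 by a double bond, and it also carries a methoxymethyl group and a six-membered ring with one nitrogen, joined at the ring carbon opposite that nitrogen. The hydrogen on B3 ends up on C7 and the hydrogen on N1 ends up on O4, while C7-O4 drops to a single bond. As drawn, N1 and B3 stay joined and both formal charges are gone, and C7 carries four different groups in the alcohol.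

What remains open is where the saddle point lies, how high it stands and how the bonds move relative to one another. As a convention, barriers are counted from the complex of the two partners; unless something else is named they are given in electronic energy, in the gas phase, at B3LYP-D3(BJ)/def2-SVP. Likewise, charges are IAO charges and bond orders are Wiberg bond orders in the IAO basis. The path has a single stage.

The atoms to watch are H1 and H3, each with its old and its new partner. 2% into the stretch of the path in which the bonds change, the electronic energy at B3LYP-D3(BJ)/def2-SVP in the gas phase stands at 7.6 kcal/mol above the complex of the two partners; H1-O4 is 1.69 Å long (bond order 0.10), H3-C7 is 2.02 Å long (0.06), H1-N1 is 1.04 Å long (0.80), B3-H3 is 1.23 Å long (0.89).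

Where does the transition state lie? The transition state comes at 38% of the stretch of the path in which the bonds change. The climb to it comes out as a barrier in electronic energy above the complex of the two partners at B3LYP-D3(BJ)/def2-SVP in the gas phase that comes to 13.0 kcal/mol. Beside it stands a barrier in electronic energy above the complex of the two partners at ωB97M-V/def2-TZVP//B3LYP-D3(BJ)/def2-SVP in the gas phase that comes to 15.3 kcal/mol.

How far have the bond changes come at the transition state as a whole? Judged by how far the bond changes have come at the transition state, 38% on average (under 40% early, over 60% late), the transition state is early; the per cent of the stretch says where it lies on the way, which is another measure.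

Which of the two bonds at H3 has come further there, B3-H3 or H3-C7? B3-H3 and H3-C7 are about equally far along at the transition state.

And how do the two bonds at H1 stand at that point? At the transition state, H1-O4 and H1-N1 are about equally far along.

Across the two hydrogens, how does B3-H3 stand against H1-O4? At the transition state, B3-H3 is further along than H1-O4.

Do H1-O4 and H1-N1 change together along the path, or one after the other? Along the path H1-O4 and H1-N1 change together. In numbers, H1-O4 is half changed at 44% of the stretch of the path in which the bonds change, and H1-N1 is half changed at 44% of that stretch.

What of B3-H3 and H3-C7 along the path? B3-H3 is half changed at 39% of that stretch, and H3-C7 is half changed at 40% of that stretch.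

Then look once more at H1-O4 and H3-C7. 50% into the stretch of the path in which the bonds change, the electronic energy at B3LYP-D3(BJ)/def2-SVP in the gas phase stands at 5.0 kcal/mol above the complex of the two partners; H1-O4 is 1.03 Å long (bond order 0.64), H3-C7 is 1.18 Å long (0.69), H1-N1 is 1.47 Å long (0.24), B3-H3 is 1.54 Å long (0.23).

At 50% of that stretch the path is not yet at its end: the energy there lies 18.7 kcal/mol above the minimum at the product end of the path. The step as a whole has a -13.7 kcal/mol reaction energy in electronic energy between the minima at the two ends of the path at B3LYP-D3(BJ)/def2-SVP in the gas phase.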